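`C[N+:7]([C-:5](c1ccc(C(F)(F)F)cc1)[CH:3]=[CH2:6])=[CH2:1]>>C[N:7]1[C:5](c2ccc(C(F)(F)F)cc2)=[CH:3][CH2:6][CH2:1]1`

`C[Si](C)(C)[C-:5]([CH:3]=[CH2:6])[N+:7](C)=[CH2:1]>>C[Si](C)(C)[C:5]1=[CH:3][CH2:6][CH2:1][N:7]1C`

As drawn, from left to right, either reaction is a 1,5-electrocyclisation of a C-vinyl azomethine ylide.

The single change between the two structures lies on C5. The 4-(trifluoromethyl)phenyl member, drawn above the other, carries there a benzene ring with a trifluoromethyl group para to the point of attachment; the trimethylsilyl member carries a silicon atom bearing three methyl groups. All else in the two reactants is the same. N7 bears a methyl group and a formal positive charge, and it is double-bonded to the methylene carbon C1. C5 bears the formal negative charge and is bonded to N7 and to C3, and C3 is double-bonded to the methylene end C6. The atoms C1, N7, C5, C3 and C6 thus form an open chain. In both reactions the new bond C1-C6 forms between the ends of that chain, and no bond breaks outright. As drawn, N7-C1 drops to a single bond, C3-C6 drops to a single bond, and C5-C3 rises to a double bond. The varied group stands on C5, which is the middle atom of the chain: C3 lies between it and C6, and N7 lies between it and C1. Each product is a neutral five-membered cyclic enamine. In it, N7 keeps its methyl group, C1 and C6 are methylene carbons, and C5 keeps the varied group and is double-bonded to C3.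

Which barrier is the lower is said only for gaps over 1.0 kcal/mol; each structure is the one optimised at B3LYP-D3(BJ)/def2-SVP, whatever the level of its energy; electronic energy and the gas phase apply to every barrier here; for either member a barrier is the height above the reactant at its lowest located minimum.

At B3LYP-D3(BJ)/def2-SVP the calculation gives 10.8 kcal/mol for the 4-(trifluoromethyl)phenyl member and 9.2 kcal/mol for the trimethylsilyl member: the two lie 1.6 kcal/mol apart, and the trimethylsilyl member has the lower barrier.

The 4-(trifluoromethyl)phenyl member's barrier stands at 9.1 kcal/mol and the trimethylsilyl member's at 8.5 kcal/mol at ωB97M-V/def2-TZVP; the gap, 0.6 kcal/mol, is too close to call.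

Set against B3LYP-D3(BJ)/def2-SVP, ωB97M-V/def2-TZVP moves the 4-(trifluoromethyl)phenyl member's barrier by -1.7 kcal/mol and the trimethylsilyl member's by -0.7 kcal/mol: the gap (the trimethylsilyl member's barrier less the 4-(trifluoromethyl)phenyl member's) goes from -1.6 kcal/mol to -0.6 kcal/mol and so moves by 1.0 kcal/mol.

With 123 pairs of 79 reactions of this class counted, the sizes of the moves have these medians: 0.8 kcal/mol for a barrier, 0.3 kcal/mol for a gap; for eight of ten gaps the move is 1.1 kcal/mol or less; among the 61 pairs with a called gap at B3LYP-D3(BJ)/def2-SVP the order is the same at ωB97M-V/def2-TZVP for 50, the other way round for none and too close to call for 11; this pair is one of those counted.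

For a further pair of this class, the gap at ωB97M-V/def2-TZVP is estimated as the gap at B3LYP-D3(BJ)/def2-SVP, plus or minus 1.1 kcal/mol in eight cases of ten; a barrier by itself moves by 0.8 kcal/mol in the median, at least twice as far as a gap (0.3 kcal/mol); how true either level is lies outside these numbers.

This pair's gap moves by 1.0 kcal/mol, within the allowance of 1.1 kcal/mol; the trimethylsilyl member has the lower barrier at B3LYP-D3(BJ)/def2-SVP; at ωB97M-V/def2-TZVP the two are too close to call.

How often such an estimate holds was counted on some computed cases of the class; for further cases it may hold less often.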